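Student: How high is the barrier when the methyl group of `CNN(O)OC` moves from oxygen to nitrogen, and what does the transition state look like?

Tutor: Let us start with what a forecaster who saw only the drawn structures thought. The forecaster pictured the methyl carbon passing from one heteroatom to the other inside a small ring. It reasoned that the incoming nitrogen should approach the carbon opposite the departing oxygen, and that such a small ring could offer this only poorly. The forecaster thought that the carbon would have to flatten, with its two partial bonds squeezed to an acute angle. A costly climb was therefore expected. The forecaster argued that the reactant's bonds to be given up should be weak and that the new ones should be strong. From this driving force it reasoned that the transition state should not come late, but it thought that the ring geometry would keep it from coming early. The forecaster concluded that the carbon should sit roughly midway between oxygen and nitrogen. The look of the transition state was expected to be central. Of the two distances to the carbon, the one to nitrogen was guessed to be the slightly longer one.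

Now read the structures yourself. The labelled reaction is `C[NH:6][N:1](O)[O:9][CH3:4]>>C[NH:6][CH3:4].O[N:1]=[O:9]`. The methyl carbon C4 is bonded to O9, O9 to N1, and N1 to N6, which carries a hydrogen and a methyl group of its own. On the way to `C[NH:6][CH3:4]` and `[O:9]=[N:1]O`, C4-N6 forms, C4-O9 breaks and N1-N6 breaks. The reacting atoms N6, N1, O9 and C4 make up a ring of four atoms at the transition state.

Geometry comes next. In the reactant the carbon is tied to oxygen, with a C4-O9 distance of 1.43 Å at the reactant end of the path. At the saddle point the optimised structure has a C4-O9 distance of 2.27 Å at the transition state. On this breaking bond, the forecast of 1.95 Å for C4-O9 was 0.32 Å too short. The other contact of the carbon is the new bond, for which the calculation finds a C4-N6 distance of 2.22 Å. The forecast of 2.05 Å for C4-N6 was 0.17 Å too short. The third bond of the ring can be followed in the same way, from an N1-N6 distance of 1.45 Å at the reactant end of the path to an N1-N6 distance of 1.41 Å at the transition state.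

How far has each bond come? A word on terms: by bond order is meant the Wiberg bond order in the IAO basis, by charge the IAO charge, at B3LYP-D3(BJ)/def2-SVP. For the methyl carbon's two contacts, C4-O9 has made 60% of its change in bond order at the transition state, and C4-N6 has made 36% of its change in bond order. For the nitrogen-nitrogen bond, N1-N6 has made -2% of its change in bond order. Over the whole set, on average the three forming and breaking bonds stand at 31% of their change in bond order. As to where the saddle point lies on the path, the blind forecast that the transition state would be central does not hold: the transition state is early.

Finally the energies, with their convention stated once: energies are given in electronic energy at M06-2X/def2-TZVP//B3LYP-D3(BJ)/def2-SVP in the gas phase, unless something else is named, and a barrier is counted from the minimum at the reactant end of the path. Between the two ends, the computed profile shows a reaction energy in electronic energy between the minima at the two ends of the path at M06-2X/def2-TZVP//B3LYP-D3(BJ)/def2-SVP in the gas phase that comes to -19.3 kcal/mol. The answer to your first question depends on the functional used. One of them yields a barrier in electronic energy above the minimum at the reactant end of the path at B3LYP-D3(BJ)/def2-SVP in the gas phase that comes to 53.0 kcal/mol. A second one yields a barrier in electronic energy above the minimum at the reactant end of the path at ωB97M-V/def2-TZVP//B3LYP-D3(BJ)/def2-SVP in the gas phase that comes to 60.4 kcal/mol. The reference value of this answer is a barrier in electronic energy above the minimum at the reactant end of the path at M06-2X/def2-TZVP//B3LYP-D3(BJ)/def2-SVP in the gas phase that comes to 64.2 kcal/mol. Against that number, the blind forecast of 42.0 kcal/mol for the barrier in electronic energy above the minimum at the reactant end of the path at M06-2X/def2-TZVP//B3LYP-D3(BJ)/def2-SVP in the gas phase was 22.2 kcal/mol too low.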